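In `Br[C:5]#[N+:3][O-:7].FC(F)(F)[CH:6]=[O:8]>>FC(F)(F)[C@H:6]1[O:7][N:3]=[C:5](Br)[O:8]1` the bonds to be made are C5-O8 and O7-C6, and the bonds that give up order are C5-N3 and O8-C6; none is broken outright. The step drawn here, read from left to right, is a 1,3-dipolar cycloaddition of a nitrile oxide to a carbonyl group.

The nitrile oxide is `[O-:7][N+:3]#[C:5]Br`. Its atoms C5, N3 and O7 form a chain: C5 carries the bromine and a triple bond to N3, N3 carries the formal positive charge, and O7, bonded to N3 alone, carries the formal negative charge. The carbonyl compound is `[O:8]=[CH:6]C(F)(F)F`, trifluoroacetaldehyde, in which C6 carries one hydrogen, the trifluoromethyl group and a double bond to O8.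

The step joins the two ends of the chain to the two atoms of the carbonyl group. The carbon end, C5, takes O8 as a new bonding partner, and the oxygen end, O7, takes C6. C5-N3 drops to a double bond, and O8-C6 drops to a single bond. The O7-N3 bond is drawn as a single bond on both sides of the arrow. No atom leaves, and the bromine, the hydrogen and the trifluoromethyl group stay on the carbons that carry them in the reactants. At the saddle point the reacting atoms C5, N3, O7, C6 and O8 form a ring of five atoms.

The product, `FC(F)(F)[C@H:6]1[O:7][N:3]=[C:5](Br)[O:8]1`, holds a new five-membered ring in which O8 links C5 to C6 and O7 links N3 to C6. N3 and O7 now carry no formal charge, C5 bears the bromine, and C6 bears four different groups and is drawn with one defined configuration.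

Both barriers count from the separated molecules, at B3LYP-D3(BJ)/def2-SVP in the gas phase, with geometries and harmonic frequencies of that level; in this class two molecules meet at the saddle point. Zero-point energy is what a molecule's vibrations keep at absolute zero; a barrier takes in its change from starting point to saddle point. This reaction's barrier: 4.6 kcal/mol in electronic energy, 5.6 kcal/mol with zero-point energy; the correction is +1.0 kcal/mol. Over 47 counted reactions of the class: a median of +1.0 kcal/mol, +0.7 kcal/mol to +1.7 kcal/mol for four in five. Among these reactions a correction of +1.0 kcal/mol brought the electronic barrier to the one with zero-point energy, within a margin of 0.7 kcal/mol, in at least four cases in five. For this reaction the sum is 5.6 kcal/mol, the computed barrier 5.6 kcal/mol: a gap of 0.0 kcal/mol, inside the margin.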